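`COC(OC)[C-:2]([CH:8]=[CH2:4])[N+:6](C)=[CH2:3]>>COC(OC)[C:2]1=[CH:8][CH2:4][CH2:3][N:6]1C`

`C[Si](C)(C)[C-:2]([CH:8]=[CH2:4])[N+:6](C)=[CH2:3]>>C[Si](C)(C)[C:2]1=[CH:8][CH2:4][CH2:3][N:6]1C`

The pair shown is made of two reactions of a single class: from left to right as drawn, a 1,5-electrocyclisation of a C-vinyl azomethine ylide each time.

The dimethoxymethyl member and the trimethylsilyl member share one labelled frame of reacting atoms. On the left-hand side of each stands an open chain: C2 carries a formal negative charge and is bonded to N6 and C8, N6 carries a formal positive charge and is double-bonded to the methylene end C3, and C8 is double-bonded to the methylene end C4. The right-hand side of each is a neutral five-membered ring with one nitrogen in it. The new bond C3-C4 closes that ring. N6-C3 drops to a single bond, C8-C4 drops to a single bond, and C2-C8 rises to a double bond. The one group that is changed stands on C2: the dimethoxymethyl member has a dimethoxymethyl group there, bonded through its central carbon, and the trimethylsilyl member has a trimethylsilyl group, bonded through silicon. On both sides of each reaction the group sits directly on C2, an atom whose bonds change, the negatively charged carbon on the left and a ring carbon of the double bond on the right. From C2, C3 lies two bonds away by way of N6, and C4 two bonds away by way of C8.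

The level B3LYP-D3(BJ)/def2-SVP and electronic energy are common to the four reaction energies; the same structures, those optimised in the gas phase, are used in both media; both reaction energies are defined alike: the difference between the reactant and the product, each at its lowest located minimum, with the left-hand side subtracted; lower means further towards the negative; at 1.0 kcal/mol or less apart, two reaction energies are too close to call. The dimethoxymethyl member has a reaction energy of -38.7 kcal/mol in the gas phase, the trimethylsilyl member one of -41.0 kcal/mol; the trimethylsilyl member's reaction energy is the lower of the two, by 2.3 kcal/mol. In a conductor-like polarizable continuum model of toluene, -38.2 kcal/mol is computed as the reaction energy of the dimethoxymethyl member, -39.7 kcal/mol as that of the trimethylsilyl member, so that the trimethylsilyl member lies 1.5 kcal/mol lower. The difference, the trimethylsilyl member's reaction energy less the dimethoxymethyl member's, is itself a reaction energy: that of a formal exchange, the trimethylsilyl member's reaction run forwards and the dimethoxymethyl member's run backwards. The step from the gas phase to the conductor-like model of toluene changes the reaction energy of the dimethoxymethyl member by +0.5 kcal/mol and that of the trimethylsilyl member by +1.3 kcal/mol: the difference goes from -2.3 kcal/mol to -1.5 kcal/mol, a change of 0.8 kcal/mol. Within the class (122 counted pairs from 78 reactions), 0.4 kcal/mol is the median size of a difference's change, 0.9 kcal/mol that of a reaction energy's shift; in eight pairs out of ten the change is 0.7 kcal/mol or less; ranking is possible in the gas phase for 107 pairs: in the conductor-like model of toluene the ranking comes out the same in 100, opposite in none, too close to call in 7; that count includes this pair. If the pair is a new one of this class, take the difference as it stands in the gas phase and use that value in the conductor-like model of toluene: eight pairs out of ten stay within 0.7 kcal/mol; the ranking is kept in 100 of 107 ranked pairs; for a single reaction energy the median shift is 0.9 kcal/mol, two times the difference's 0.4 kcal/mol or more; agreement between the two settings is counted; the accuracy of the continuum model is a separate matter. Carried over unchanged, this pair's difference would be off by 0.8 kcal/mol, outside the 0.7 kcal/mol allowed; in the gas phase as in the conductor-like model of toluene, the lower reaction energy belongs to the trimethylsilyl member.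

How often such an estimate holds was counted on some computed cases of the class; for further cases it may hold less often.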